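Which bonds change in this step? Look at it: `[CoH:3]<-1(<-[C-]#[O+])(<-[P:4](c2ccccc2)(c2ccccc2)c2ccccc2)(<-[C-:6]#[O+])<-[CH2:5]=[CH:1]1[C@H]1Cc2c(N(c3ccc(cc3)OC)C)nc(nc2C1)N>>[Co:3](<-[C-:6]#[O+])([CH2:5][CH2:1][C@@H]1Cc2nc(N)nc(c2C1)N(C)c1ccc(OC)cc1)(<-[P:4](c1ccccc1)(c1ccccc1)c1ccccc1)<-[C-]#[O+]`. C1-H3 forms, and Co3-H3 and Co3-C1 pass into an agostic contact. The step is an insertion of an alkene into a cobalt-hydrogen bond that gives the linear alkyl. What sits on the metal? The ligands of Co3 at the start include triphenylphosphine and two carbon monoxide ligands, alongside the hydride H3 and the alkene. C5 is the unsubstituted end of that alkene, and C1 carries a cyclopentane ring fused to a pyrimidine, which bears an amino group and a methyl(methoxyphenyl)amino group. A neural network potential named OrbMol v2 yielded both geometries and energies; OrbMol v2 approximates ωB97M-V/def2-TZVPD, and a small network trained at that level on like steps corrected energies and geometries alike. The alkene starts lined up with the bond from Co3 to H3. On Co3, P4 starts beside H3, and at the end it still stands beside H3.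

The forecaster was given the drawing, the kind of step, the method and a note on the starting form, but no number. The forecaster judged the start a saturated alkene hydride and the product an electron-poor alkyl, held only by a possible agostic contact. It reasoned that a weak, hydridic cobalt-hydrogen bond and an alkene already in line asked for little reorganisation, and it expected a low barrier, though somewhat above that of a bare ethylene analogue, because H3 had to reach a hindered carbon under a bulky ring. It judged that the phosphine enriched the hydride a little, that its bulk and the tilt of the ligands took back part of that gain, and that the two carbon monoxide ligands supported the metal as it lost the alkene's donation. On the energy, it weighed the new carbon-hydrogen and cobalt-carbon bonds against the lost pi bond, side-on hold and cobalt-hydrogen bond, and it expected near balance, tipped slightly downhill by relief of crowding and an agostic contact. It placed the saddle point early to middling, with Co3-H3 only slightly stretched and C1-H3 still long.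

How tall is the barrier? The scale is gas-phase electronic energy, from the starting minimum. You meet a saddle point 1.2 kcal/mol above the start. One initial conformer lies behind the barrier. The forecast of 8.0 kcal/mol for the barrier turned out 6.8 kcal/mol too high. Where does the step end? Counted from the start, the final form is 4.6 kcal/mol lower. The guess of -3.0 kcal/mol for the end minus the start proved 1.6 kcal/mol too high. The same profile gives 5.8 kcal/mol for the reverse step. One barrier of the step, forward or back, lies near the method's error.

Where do the atoms stand at the top of the climb? At the saddle point C1-H3 is 1.62 Å, in the second minimum 1.17 Å. The forecast of 1.68 Å for C1-H3 in the transition state turned out 0.06 Å too long. At the saddle point Co3-H3 reads 1.49 Å; it is 1.46 Å in the first minimum and 1.73 Å in the second minimum. For Co3-H3 in the transition state the guess was 1.52 Å, 0.03 Å too long. At the transition state Co3-C1 comes to 2.15 Å; it is 2.23 Å in the first minimum and 2.20 Å in the second minimum. At the transition state Co3-C5 is 2.08 Å, in the second minimum 1.96 Å. C1-C5 passes from 1.37 Å through 1.40 Å in the transition state to 1.49 Å. Co3-P4 passes from 2.17 Å through 2.19 Å at the saddle point to 2.26 Å. Co3-C6 reads 1.76 Å at the saddle, against 1.78 Å in the first minimum and 1.73 Å in the second minimum. At the end H3 and C1 are held by Co3 in an agostic contact, which the drawing omits.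

The complex was computed as a singlet throughout. Zero-point energy is not part of the electronic energies, and a hydrogen moves in this step. Forms with the ligands rearranged were not computed. No other reactive group of the molecule was tried. Only this one step of the cycle was computed. Which carbon ends on cobalt was set by the drawing and not found by the calculation.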